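Take the bonds to be made and broken in `N1[C@@H:6]2[CH:7]=[CH:1][CH2:4][C@H:5]12>>N1[CH:6]=[CH:7][CH:1]=[CH:4][CH2:5]1`: C5-H4 has to form, while C4-H4 and C6-C5 have to break. A class means here the same pattern of bonds that form, break or change their order, between the same elements; its members are steps of two public data sets, computed anew.

What are you looking at on the left? The reactant is a bicyclic molecule whose two rings share the C6-C5 bond. One is a five-membered ring of the carbons C6, C7, C1, C4 and C5; the other is a three-membered ring of C5, C6 and the nitrogen. The nitrogen carries one hydrogen and is bonded to C5 and C6.

What sits at the reacting atoms? C4 is a methylene carbon: it bears H4 and another hydrogen, and it is joined to C1 and C5. C5 bears one hydrogen and is joined to the nitrogen, C4 and C6. C6 bears one hydrogen and is joined to the nitrogen, C5 and C7. C7 and C1 each bear one hydrogen, and the double bond of the reactant lies between them. There are no substituents here: the molecule holds carbon, nitrogen and hydrogen alone.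

Where does H4 go? It passes from C4 to C5, its neighbour in the five-membered ring. C6-C5 breaks in the same step. C7-C6 rises to a double bond, C1-C7 drops to a single bond, and C4-C1 rises to a double bond. At the saddle point the reacting atoms H4, C4, C1, C7, C6 and C5 form a ring of six atoms.

And what is new in the product? It is a dihydropyridine, with one six-membered ring of the nitrogen and five carbons. C5 is now a methylene carbon bearing the former H4 and another hydrogen, and C4 bears one hydrogen.

Electronic energies in the gas phase, barriers from the minimum at the reactant end of the path; both levels on geometries from B3LYP-D3(BJ)/def2-SVP. -0.2 kcal/mol: by so much this step's barrier moves from B3LYP/def2-SVP, 53.1 kcal/mol, to B3LYP-D3(BJ)/def2-SVP, 52.9 kcal/mol. Over 30 steps of the class, computed alike, that change has a median of -1.1 kcal/mol; its middle eight tenths run from -1.5 kcal/mol to -0.6 kcal/mol: this step lies over the upper end of that span. The barrier at B3LYP/def2-SVP with the class's median added came within 0.5 kcal/mol of the barrier at B3LYP-D3(BJ)/def2-SVP in eight of ten or more of these steps: allow for as much on a next step of the class. For this step the sum is 52.0 kcal/mol and the barrier at B3LYP-D3(BJ)/def2-SVP 52.9 kcal/mol: 0.9 kcal/mol apart, outside the allowance; taken as it is, the barrier at B3LYP/def2-SVP misses that at B3LYP-D3(BJ)/def2-SVP by 0.2 kcal/mol; this step is one of the 30 steps counted.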